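`C[C:2](=[O:1])/[CH:8]=[CH:7]\[O:3][CH:5]=O>>C/[C:2]([O:1][CH:5]=O)=[CH:8]/[CH:7]=[O:3]`

`C[C:2](=[O:1])/[CH:8]=[CH:7]\[O:3][C:5](=O)c1ccncc1>>C/[C:2]([O:1][C:5](=O)c1ccncc1)=[CH:8]/[CH:7]=[O:3]`

The two reactions shown share their class: either one, taken from left to right as drawn, is a 1,5-shift of an acyl group between the two oxygens of an enol ester of a 1,3-dicarbonyl compound.

The hydrogen member and the 4-pyridyl member share one backbone: a methyl group on C2, with C2, C8 and C7 in a row. On the left-hand side of each reaction, C2 is a ketone carbon, double-bonded to O1, and a double bond joins C8 to C7. O3 sits on C7 and links it to the ester carbon C5, which carries its own carbonyl oxygen. That makes an enol ester at the C7 end. The right-hand side has an aldehyde at C7 and an enol ester at the C2 end. The bond changes are the same for the two members. O1-C5 forms, and O3-C5 breaks. C2-C8 rises to a double bond, and C7-O3 rises to a double bond. O1-C2 drops to a single bond, and C8-C7 drops to a single bond. The one group that is changed stands on C5: the hydrogen member has a hydrogen there, the 4-pyridyl member a 4-pyridyl ring attached through a ring carbon. On the left-hand side that group sits on C5, an atom whose bonds change, bonded to O3. On the right-hand side it sits on that same atom, now bonded to O1.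

The four reaction energies are electronic energies, computed for the gas phase; the structures of reactants and products were optimised once, at B3LYP-D3(BJ)/def2-SVP, and both levels use them; a difference of 1.0 kcal/mol or less is too close to call; above that, the lower reaction energy is the more negative or less positive one; either member's reaction energy is a difference between the reactant and the product, each at its lowest located minimum: right-hand side less left-hand side.

At B3LYP/def2-SVP, 2.9 kcal/mol is computed as the reaction energy of the hydrogen member, 4.6 kcal/mol as that of the 4-pyridyl member; the difference comes to 1.7 kcal/mol, and the lower value belongs to the hydrogen member.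

At B3LYP-D3(BJ)/def2-SVP the hydrogen member shows a reaction energy of 2.7 kcal/mol, the 4-pyridyl member one of 3.5 kcal/mol: too close to call, the difference being 0.8 kcal/mol.

Run the 4-pyridyl member's reaction forwards and the hydrogen member's backwards, on paper: the energy of that exchange is the 4-pyridyl member's reaction energy less the hydrogen member's.

On going from B3LYP/def2-SVP to B3LYP-D3(BJ)/def2-SVP the reaction energy of the hydrogen member shifts by -0.2 kcal/mol, the one of the 4-pyridyl member by -1.1 kcal/mol; that takes the difference from +1.7 kcal/mol to +0.8 kcal/mol: a change of 0.9 kcal/mol.

Within the class (311 counted pairs from 235 reactions), signs aside, the median is 0.6 kcal/mol for a reaction energy's shift and 0.3 kcal/mol for a difference's change, and 1.0 kcal/mol bounds the change in eight pairs out of ten; a lower member can be named at B3LYP/def2-SVP in 104 pairs: at B3LYP-D3(BJ)/def2-SVP the same member is lower in 61, the other in 2, and the call is too close in 41; that count includes this pair.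

On a further pair from this class, take the difference as it stands at B3LYP/def2-SVP and use that value at B3LYP-D3(BJ)/def2-SVP: eight pairs out of ten stay within 1.0 kcal/mol; the ranking is kept in 61 of 104 ranked pairs; the 0.3 kcal/mol of a difference compares with 0.6 kcal/mol for a reaction energy on its own: at least double; the accuracy of either level is not what these counts test.

This pair's own difference changes by 0.9 kcal/mol between the two settings, within the rule's 1.0 kcal/mol; at B3LYP/def2-SVP the lower reaction energy belongs to the hydrogen member; at B3LYP-D3(BJ)/def2-SVP the call is too close.

How often such an estimate holds was counted on some computed cases of the class; for further cases it may hold less often.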